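How high is the barrier of the step `C/[CH:2]=[N+:8](/C)[O-:5].c1cc([C:9]#[CH:7])co1>>C[C@@H:2]1[N:8](C)[O:5][C:9](c2ccoc2)=[CH:7]1`, and how does that number depend on what is counted?

C2 carries a methyl group and a hydrogen and is double-bonded to N8. N8 carries a second methyl group and the formal positive charge, and O5 on N8 holds the formal negative charge. In the other partner, C7 is the terminal alkyne carbon with its hydrogen, and C9 carries the furan ring. The product is a ring of five atoms, closed by the new bonds C2-C7 and O5-C9.

The step drawn here, read from left to right, is a 1,3-dipolar cycloaddition of a nitrone to an alkyne.

The forecaster reasoned that the linear alkyne would have to bend at both carbons, and it thought this would slow the step. The furyl group should lower the barrier somewhat through its conjugation with the alkyne. The methyl group on C2 should cost little, since C7 would bring only a hydrogen. The forecaster argued that two pi bonds would be traded for two sigma bonds. It thought the double bond left in the ring would be less stabilised than the triple bond and the conjugated nitrone, but it was mistaken about the triple bond, which is more energy-rich than such a double bond. It expected energy to be released, though, on that mistaken premise, less than from an alkene; in fact addition to an alkyne generally releases more.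

Throughout, energies are given in electronic energy at ωB97M-V/def2-TZVP//B3LYP-D3(BJ)/def2-SVP in the gas phase and a barrier is counted from the separated molecules, unless something else is named. The calculation gives a barrier of 12.9 kcal/mol above the separated molecules, in electronic energy at ωB97M-V/def2-TZVP//B3LYP-D3(BJ)/def2-SVP in the gas phase.

The blind forecast of 13.0 kcal/mol for the barrier in electronic energy above the separated molecules at ωB97M-V/def2-TZVP//B3LYP-D3(BJ)/def2-SVP in the gas phase proved 0.1 kcal/mol too high, which counts as a hit.

Zero-point energy is the vibrational energy a molecule keeps even in its lowest state. Including it, the calculation arrives at a barrier of 14.1 kcal/mol above the separated molecules, in electronic energy with zero-point energy at ωB97M-V/def2-TZVP//B3LYP-D3(BJ)/def2-SVP in the gas phase. Enthalpy comes next, with a barrier of 13.5 kcal/mol above the separated molecules, in enthalpy at ωB97M-V/def2-TZVP//B3LYP-D3(BJ)/def2-SVP in the gas phase. Free energy then gives a barrier of 27.0 kcal/mol above the separated molecules, in free energy (harmonic, 1 atm) at ωB97M-V/def2-TZVP//B3LYP-D3(BJ)/def2-SVP in the gas phase. At B3LYP-D3(BJ)/def2-SVP in the gas phase, free energy (harmonic, 1 atm) in place of electronic energy raises the barrier, counted from the separated molecules, by 14.1 kcal/mol. With the low modes treated after Grimme, the figure is a barrier of 27.6 kcal/mol above the separated molecules, in free energy (low modes after Grimme, 1 atm) at ωB97M-V/def2-TZVP//B3LYP-D3(BJ)/def2-SVP in the gas phase. The molar standard state yields a barrier of 25.1 kcal/mol above the separated molecules, in free energy (harmonic, 1 M) at ωB97M-V/def2-TZVP//B3LYP-D3(BJ)/def2-SVP in the gas phase, and the same state with those low modes yields a barrier of 25.7 kcal/mol above the separated molecules, in free energy (low modes after Grimme, 1 M) at ωB97M-V/def2-TZVP//B3LYP-D3(BJ)/def2-SVP in the gas phase.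

Now the level of theory. The barrier in electronic energy above the separated molecules in the gas phase, always with the saddle point and the minima on both sides as optimised at B3LYP-D3(BJ)/def2-SVP, comes to 7.4 kcal/mol at B3LYP-D3(BJ)/def2-SVP, 13.7 kcal/mol at B3LYP/6-31G(d), 12.7 kcal/mol at B3LYP-D3(BJ)/def2-TZVP, 6.2 kcal/mol at PBE0-D3(BJ)/def2-SVP and 12.9 kcal/mol at ωB97M-V/def2-TZVP. Set against the level of the geometry, in electronic energy in the gas phase, the change from B3LYP-D3(BJ)/def2-SVP to B3LYP-D3(BJ)/def2-TZVP//B3LYP-D3(BJ)/def2-SVP raises the barrier, counted from the separated molecules, by 5.3 kcal/mol. Likewise, in electronic energy in the gas phase, the change from B3LYP-D3(BJ)/def2-SVP to B3LYP/6-31G(d)//B3LYP-D3(BJ)/def2-SVP raises the barrier, counted from the separated molecules, by 6.3 kcal/mol. For the third comparison, in electronic energy in the gas phase, the change from B3LYP-D3(BJ)/def2-SVP to PBE0-D3(BJ)/def2-SVP//B3LYP-D3(BJ)/def2-SVP lowers the barrier, counted from the separated molecules, by 1.2 kcal/mol.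

The step leads on to the product. The path has a reaction energy of -43.6 kcal/mol between the minima at the two ends of the path, in electronic energy at ωB97M-V/def2-TZVP//B3LYP-D3(BJ)/def2-SVP in the gas phase. The calculation also has a reaction energy of -40.4 kcal/mol between the minima at the two ends of the path, in electronic energy at B3LYP-D3(BJ)/def2-SVP in the gas phase. The step shows a reaction energy of -50.1 kcal/mol between the separate, relaxed molecules of the two sides, in electronic energy at ωB97M-V/def2-TZVP//B3LYP-D3(BJ)/def2-SVP in the gas phase.

The blind forecast of -36.0 kcal/mol for the reaction energy in electronic energy between the separate, relaxed molecules of the two sides at ωB97M-V/def2-TZVP//B3LYP-D3(BJ)/def2-SVP in the gas phase proved 14.1 kcal/mol too high.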